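I put the step down as drawn: `C[C:8](C)=[N+:3]=[N-:6].CCC[C:7](C)=[CH2:4]>>CCC[C@@:7]1(C)[C:8](C)(C)[N:3]=[N:6][CH2:4]1`. To the forecaster, the first thing to weigh was the groups on C8 and C7. As drawn, from left to right, this step is a 1,3-dipolar cycloaddition of a diazo compound to an alkene. Partner A is `C[C:8](C)=[N+:3]=[N-:6]`, which bears N3, N6 and C8, and partner B is `[CH2:4]=[C:7](C)CCC`, which bears C4 and C7.

I read the drawing for myself before I go on. C8 carries two methyl groups. C7 carries a methyl group and a propyl group. C4 is an unsubstituted methylene end, and N6 is the terminal nitrogen. The product is a ring of five atoms: C7, C8, N3, N6 and C4. C8-C7 and N6-C4 are the two new bonds. C7-C4 and C8-N3 each drop to a single bond. That much is plain from the structures.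

Now the forecast, one item at a time. I start with the lengths. The forecaster reasoned that C8-C7 would join two fully substituted carbons. It expected that bond to be very long and poorly developed at the saddle point. It expected N6-C4 to be considerably shorter and more advanced, between a terminal nitrogen and an unsubstituted methylene.

I turn to the height of the climb. The forecaster reasoned that the two alkyl groups on C8 would make the dipole a better nucleophile. It reasoned that the alkene had no acceptor to pull electrons, and it concluded that the climb would carry a cost from that. It expected the joining of C8 and C7 to add further cost. The forecaster argued that two molecules combining would lose translational and rotational entropy. It expected that loss to stand on top of the electronic barrier.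

Then the position on the path. The forecaster judged that long incipient bonds and largely intact reactant shapes should mark an early transition state.

Now I open the calculation. I want the geometry settled ahead of any energy. The saddle point has a single imaginary frequency of 428i cm-1, and the path has a single stage. I take the contact between the two substituted carbons and commit to its length. The optimised structure has a C8-C7 distance of 2.36 Å at the transition state. The forecast of 2.65 Å for C8-C7 turned out 0.29 Å too long. The contact at the methylene end is my next item. Here the structure has an N6-C4 distance of 2.16 Å. The forecast of 2.20 Å for N6-C4 turned out 0.04 Å too long, which counts as a hit. For scale, I look at the finished ring, which has a C8-C7 distance of 1.57 Å at the product end of the path and an N6-C4 distance of 1.48 Å.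

Lengths alone do not tell me how far the bonding has come, so I need bond orders. The charges are IAO charges and the bond orders are of Wiberg's kind, in the IAO basis, at B3LYP-D3(BJ)/def2-SVP. The saddle point carries C8-C7 with a bond order of 0.33 at the transition state and N6-C4 with a bond order of 0.36. The rest of the reacting framework shows C8-N3 with a bond order of 1.23, C7-C4 with a bond order of 1.53 and N3-N6 with a bond order of 2.25. Now the progress of the new bonds. C8-C7 has made 35% of its change in bond order, and N6-C4 has made 36% of its change in bond order. On average the two forming bonds stand at 35% of their change in bond order. On where the saddle point stands along the path, the blind forecast that the transition state would be early holds: this is an early transition state.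

What about the balance between the two new bonds? N6-C4 and C8-C7 are about equally far along at the transition state, with a synchronicity of 0.99 at the transition state. The two bonds are more evenly advanced than the forecaster expected. The motion at the saddle point goes the same way. Of the stretching of the two forming bonds in the imaginary mode, C8-C7 makes up 53%. I check the charge as well, one partner and then the other. Partner A has given up 0.07 e of charge at the transition state, and partner B has taken up 0.07 e of charge at the transition state.

Only now do I go to energies. Energies are given in free energy (harmonic, 1 M) at ωB97M-V/def2-TZVP//B3LYP-D3(BJ)/def2-SVP in the gas phase and a barrier is counted from the separated molecules, unless something else is named. I begin with the electronic climb, taken on its own. The calculation gives a barrier of 14.2 kcal/mol at B3LYP-D3(BJ)/def2-SVP in the gas phase, in electronic energy, above the separated molecules. Which partner pays for that climb? The electronic distortion energy of partner A at B3LYP-D3(BJ)/def2-SVP in the gas phase, 20.2 kcal/mol, is larger than that of partner B, 11.3 kcal/mol. The 20.2 kcal/mol of electronic energy to distort partner A, the 11.3 kcal/mol of electronic energy to distort partner B and the electronic interaction energy of -17.3 kcal/mol between them add up to the barrier of 14.2 kcal/mol in electronic energy above the separated molecules at B3LYP-D3(BJ)/def2-SVP in the gas phase. The whole step, from one side of the arrow to the other, comes out at a reaction energy of -20.8 kcal/mol at ωB97M-V/def2-TZVP//B3LYP-D3(BJ)/def2-SVP in the gas phase, in free energy (harmonic, 1 M), between the separate, relaxed molecules of the two sides. One number remains, and I have kept it for the end. The climb from the two separate molecules comes to a barrier of 30.6 kcal/mol at ωB97M-V/def2-TZVP//B3LYP-D3(BJ)/def2-SVP in the gas phase, in free energy (harmonic, 1 M), above the separated molecules. The blind forecast of 31.0 kcal/mol for the barrier in free energy (harmonic, 1 M) above the separated molecules at ωB97M-V/def2-TZVP//B3LYP-D3(BJ)/def2-SVP in the gas phase turned out 0.4 kcal/mol too high, which counts as a hit.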